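`C/[N+:1]([O-:9])=[CH:5]/c1ccccc1Cl.COC[C:3]#[CH:4]`

On the nitrone, C5 carries a hydrogen and a phenyl ring with chlorine at the ortho position, and N1 carries a methyl group and O9. On the alkyne, C3 carries a methoxymethyl group and C4 carries the terminal hydrogen. The reaction as drawn is `C/[N+:1]([O-:9])=[CH:5]/c1ccccc1Cl.COC[C:3]#[CH:4]>>COC[C:3]1=[CH:4][O:9][N:1](C)[C@H:5]1c1ccccc1Cl`. The step drawn here, read from left to right, is a 1,3-dipolar cycloaddition of a nitrone to an alkyne. C5-C3 forms and O9-C4 forms. A ring of five atoms closes: C3, C4, O9, N1 and C5. In the same step C5-N1 drops to a single bond, and C3-C4 ends as the double bond of the ring. The methoxymethyl group and the aryl group end up on neighbouring ring atoms, C3 and C5.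

From these structures the forecaster reasoned that the linear alkyne would have to bend on the way to the ring. The forecaster reasoned that the aryl group on C5 would have to twist out of plane. The forecaster expected that twist to raise the barrier. The forecaster judged that two pi bonds would become two sigma bonds and that the step would run strongly downhill. Loss of conjugation between the nitrone and the aryl group should temper that release of energy.

How high is the barrier? A convention comes first: unless something else is named, barriers are counted from the separated molecules and given in electronic energy, in the gas phase, at ωB97M-V/def2-TZVP//B3LYP-D3(BJ)/def2-SVP. The calculation gives a barrier that comes to 13.8 kcal/mol above the separated molecules, in electronic energy at ωB97M-V/def2-TZVP//B3LYP-D3(BJ)/def2-SVP in the gas phase. The blind forecast of 19.5 kcal/mol for the barrier in electronic energy above the separated molecules at ωB97M-V/def2-TZVP//B3LYP-D3(BJ)/def2-SVP in the gas phase came out 5.7 kcal/mol too high.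

The kind of energy is the first thing to vary. The first correction brings a barrier that comes to 14.7 kcal/mol above the separated molecules, in electronic energy with zero-point energy at ωB97M-V/def2-TZVP//B3LYP-D3(BJ)/def2-SVP in the gas phase. The enthalpy of activation is the difference in enthalpy between the saddle point and the separated molecules, and it adds thermal energy and the pressure-volume term to the electronic energy with zero-point energy. Next in line stands a barrier that comes to 14.3 kcal/mol above the separated molecules, in enthalpy at ωB97M-V/def2-TZVP//B3LYP-D3(BJ)/def2-SVP in the gas phase. The step then shows a barrier that comes to 27.7 kcal/mol above the separated molecules, in free energy (harmonic, 1 atm) at ωB97M-V/def2-TZVP//B3LYP-D3(BJ)/def2-SVP in the gas phase. A new treatment of the low modes yields a barrier that comes to 28.6 kcal/mol above the separated molecules, in free energy (low modes after Grimme, 1 atm) at ωB97M-V/def2-TZVP//B3LYP-D3(BJ)/def2-SVP in the gas phase. A change of standard state gives a barrier that comes to 25.8 kcal/mol above the separated molecules, in free energy (harmonic, 1 M) at ωB97M-V/def2-TZVP//B3LYP-D3(BJ)/def2-SVP in the gas phase. Both changes at once give a barrier that comes to 26.8 kcal/mol above the separated molecules, in free energy (low modes after Grimme, 1 M) at ωB97M-V/def2-TZVP//B3LYP-D3(BJ)/def2-SVP in the gas phase.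

The level of theory is the next thing to vary. One set of structures, the saddle point and the minima on both sides as optimised at B3LYP-D3(BJ)/def2-SVP, gives a barrier in electronic energy above the separated molecules in the gas phase of 9.0 kcal/mol at B3LYP-D3(BJ)/def2-SVP, 18.6 kcal/mol at B3LYP/6-31G(d), 15.9 kcal/mol at M06-2X/def2-TZVP, 7.8 kcal/mol at PBE0-D3(BJ)/def2-SVP and 13.8 kcal/mol at ωB97M-V/def2-TZVP. Set against the level of the geometry, going from B3LYP-D3(BJ)/def2-SVP to B3LYP/6-31G(d)//B3LYP-D3(BJ)/def2-SVP, in electronic energy in the gas phase, raises the barrier, counted from the separated molecules, by 9.6 kcal/mol. Likewise, going from B3LYP-D3(BJ)/def2-SVP to M06-2X/def2-TZVP//B3LYP-D3(BJ)/def2-SVP, in electronic energy in the gas phase, raises the barrier, counted from the separated molecules, by 6.9 kcal/mol. Going from B3LYP-D3(BJ)/def2-SVP to PBE0-D3(BJ)/def2-SVP//B3LYP-D3(BJ)/def2-SVP, in electronic energy in the gas phase, lowers the barrier, counted from the separated molecules, by 1.2 kcal/mol.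

Two continuum solvents come last, each in two models. Going from the gas phase to a conductor-like polarizable continuum model of acetonitrile at B3LYP-D3(BJ)/def2-SVP, in electronic energy, raises the barrier, counted from the separated molecules, by 3.3 kcal/mol, and going from the gas phase to the SMD (solvation model based on density) continuum model of acetonitrile at B3LYP-D3(BJ)/def2-SVP, in electronic energy, raises the barrier, counted from the separated molecules, by 3.3 kcal/mol. Going from the gas phase to a conductor-like polarizable continuum model of toluene at B3LYP-D3(BJ)/def2-SVP, in electronic energy, raises the barrier, counted from the separated molecules, by 1.8 kcal/mol, and going from the gas phase to the SMD (solvation model based on density) continuum model of toluene at B3LYP-D3(BJ)/def2-SVP, in electronic energy, raises the barrier, counted from the separated molecules, by 2.2 kcal/mol.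

The step leads to the ring `COCC1=CON(C)[C@H]1c1ccccc1Cl`. The step ends with a reaction energy that comes to -36.3 kcal/mol between the minima at the two ends of the path, in electronic energy at B3LYP-D3(BJ)/def2-SVP in the gas phase. The path shows a reaction energy that comes to -40.9 kcal/mol between the minima at the two ends of the path, in electronic energy at ωB97M-V/def2-TZVP//B3LYP-D3(BJ)/def2-SVP in the gas phase. The step also carries a reaction energy that comes to -49.6 kcal/mol between the separate, relaxed molecules of the two sides, in electronic energy at ωB97M-V/def2-TZVP//B3LYP-D3(BJ)/def2-SVP in the gas phase. The blind forecast of -41.0 kcal/mol for the reaction energy in electronic energy between the separate, relaxed molecules of the two sides at ωB97M-V/def2-TZVP//B3LYP-D3(BJ)/def2-SVP in the gas phase came out 8.6 kcal/mol too high.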